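The cyanomethyl member: `N#CC/[CH:9]=[CH:2]/[CH2:8][B:5](Cl)Cl>>N#CC[C@H:9]([CH:2]=[CH2:8])[B:5](Cl)Cl`. The 3-pyridyl member: `Cl[B:5](Cl)[CH2:8]/[CH:2]=[CH:9]/c1cccnc1>>Cl[B:5](Cl)[C@H:9](c1cccnc1)[CH:2]=[CH2:8]`. The two reactions shown share their class: either one, taken from left to right as drawn, is a 1,3-borotropic shift of an allylboron compound.

The cyanomethyl member and the 3-pyridyl member share a chain of three carbon atoms, C8, C2 and C9, and a boron atom, B5, that carries two chlorine atoms. On the left-hand side of each reaction stands an allylboron compound: B5 sits on the methylene carbon C8, and a double bond joins C2 to C9. On the right-hand side stands an isomer of that compound, in which C9 carries B5 and a terminal vinyl group made up of C2 and C8. The new bond is B5-C9, and B5-C8 is lost. C8-C2 rises to a double bond, and C2-C9 drops to a single bond. The one group changed is the group on C9. In the cyanomethyl member it is a methylene carbon bearing a cyano group. In the 3-pyridyl member it is a six-membered ring bonded to C9 through a ring carbon, with one further ring carbon between that carbon and the ring nitrogen. On both sides of each reaction, this group stands directly on C9, an atom whose bonds change.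

Lower means further towards the negative; at 1.0 kcal/mol or less apart, two reaction energies are too close to call; both reaction energies are defined alike: the difference between the reactant and the product, each at its lowest located minimum, with the left-hand side subtracted; the reaction energies compared are electronic ones, for the gas phase; reactants and products keep the structures optimised at B3LYP-D3(BJ)/def2-SVP, at whichever level their energy is computed. At B3LYP-D3(BJ)/def2-SVP the cyanomethyl member shows a reaction energy of 1.7 kcal/mol, the 3-pyridyl member one of 6.2 kcal/mol, so that the cyanomethyl member lies 4.5 kcal/mol lower. Taken at ωB97M-V/def2-TZVP, the reaction energy is 2.2 kcal/mol in the cyanomethyl member's case and 4.6 kcal/mol in the 3-pyridyl member's; the difference comes to 2.4 kcal/mol, and the lower value belongs to the cyanomethyl member. The 3-pyridyl member's reaction energy less the cyanomethyl member's equals the energy of an exchange on paper, in which the 3-pyridyl member's reaction runs forwards and the cyanomethyl member's backwards. As the level changes, the cyanomethyl member's reaction energy shifts by +0.5 kcal/mol, the 3-pyridyl member's by -1.6 kcal/mol: the difference goes from +4.5 kcal/mol to +2.4 kcal/mol, a change of 2.1 kcal/mol. For this class the count runs over 130 pairs, which draw on 95 reactions: 1.4 kcal/mol is the median size of a difference's change, 0.8 kcal/mol that of a reaction energy's shift; in eight pairs out of ten the change is 2.2 kcal/mol or less; a lower member is named at B3LYP-D3(BJ)/def2-SVP in 105 pairs; at ωB97M-V/def2-TZVP that member stays lower in 97, gives way in none, and the call is too close in 8; this pair is one of the pairs counted for the class. For one more pair from the class, the difference at B3LYP-D3(BJ)/def2-SVP is kept as the estimate at ωB97M-V/def2-TZVP, with 2.2 kcal/mol either way covering eight cases out of ten; of the 105 ranked pairs the ranking survives in 97; in this class one reaction energy alone shifts no more than a difference changes: 0.8 kcal/mol against 1.4 kcal/mol in the median; the counts compare one setting with the other and give no verdict on either level. Held against that rule, this pair's difference changes by 2.1 kcal/mol, within the rule's 2.2 kcal/mol; the cyanomethyl member stays the lower member, at B3LYP-D3(BJ)/def2-SVP and at ωB97M-V/def2-TZVP.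

How often such an estimate holds was counted on some computed cases of the class; for further cases it may hold less often.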